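`FC(F)(F)[C:2]#[N+:7][S-:4].O=S(=O)(c1ccc(Cl)cc1)[C:6]#[N:9]`

I start with the groups. C2 carries the trifluoromethyl group, and C6 carries a sulfonyl group with a chlorophenyl ring on its sulfur. Here is the step as drawn: `FC(F)(F)[C:2]#[N+:7][S-:4].O=S(=O)(c1ccc(Cl)cc1)[C:6]#[N:9]>>O=S(=O)(c1ccc(Cl)cc1)[c:6]1[s:4][n:7][c:2](C(F)(F)F)[n:9]1`.

I read the left molecule atom by atom. C2 sits in a triple bond to N7. N7 bears the formal plus charge. S4, bonded to N7, bears the formal minus charge. That gives three reacting atoms in a row, C2, N7 and S4, with S4 at the end. In the other molecule C6 sits in a triple bond to N9, and N9 carries nothing further. There are two sulfur atoms in this reaction, and I keep them apart: S4 joins the new ring, and the sulfonyl sulfur stays outside it.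

Now the bonds. C2-N9 forms. S4-C6 forms. N7 stays bonded to both C2 and S4. The product holds a five-membered ring. Going round it, I meet C6, S4, N7, C2 and N9, and then C6 again. The trifluoromethyl group stays on C2 and the sulfonyl group stays on C6, with N9 between those two carbons. C2-N7 and N9-C6 both stand in the ring.

The step drawn here, read from left to right, is a 1,3-dipolar cycloaddition of a nitrile sulfide to a nitrile.

I fix my terms here. For the energies, barriers are counted from the complex of the two partners; unless something else is named they are given in electronic energy, in the gas phase, at B3LYP-D3(BJ)/def2-SVP. For the bonds, the bond orders are of Wiberg's kind, in the IAO basis. The path runs in one stage.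

Where does the transition state lie? The transition state lies at 26% of the stretch of the path in which the bonds change.

I look at C2-N9 and S4-C6 at that spot. At 26% of the stretch of the path in which the bonds change the electronic energy at B3LYP-D3(BJ)/def2-SVP in the gas phase is 4.1 kcal/mol above the complex of the two partners, with C2-N9 at 2.28 Å (bond order 0.18), S4-C6 at 2.59 Å (0.23).

How high is the climb? The calculation gives a barrier of 4.1 kcal/mol in electronic energy above the complex of the two partners at B3LYP-D3(BJ)/def2-SVP in the gas phase. Beside it stands a barrier of 5.5 kcal/mol in electronic energy above the complex of the two partners at ωB97M-V/def2-TZVP//B3LYP-D3(BJ)/def2-SVP in the gas phase.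

How far have the bond changes come at the transition state? Judged by how far the bond changes have come at the transition state, 16% on average (under 40% early, over 60% late), the transition state is early; the per cent of the stretch says where it lies on the way, which is another measure.

I go on along the path to C2-N9 and S4-C6 once more. At 97% of the stretch of the path in which the bonds change the electronic energy at B3LYP-D3(BJ)/def2-SVP in the gas phase is 49.0 kcal/mol below the complex of the two partners, with C2-N9 at 1.41 Å (bond order 1.19), S4-C6 at 1.85 Å (1.09).

The point at 97% of that stretch is not the path's end: its energy stands 11.6 kcal/mol above the minimum at the product end of the path. The calculation finds a reaction energy in electronic energy between the minima at the two ends of the path at B3LYP-D3(BJ)/def2-SVP in the gas phase that comes to -60.6 kcal/mol. For steps of this kind the more reliable ωB97M-V/def2-TZVP puts the reaction energy about 8 kcal/mol lower than B3LYP-D3(BJ)/def2-SVP does, which would make it about -69 kcal/mol for this step.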